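Which way round does this azide add across the double bond of this nitro-bearing ring?

Let us begin with what the drawings show, and take it slowly. The azide is `N#Cc1cccc([N:2]=[N+:7]=[N-:8])c1`. Its chain of three nitrogens runs N2, N7, N8. N2 is the atom attached to the benzene ring, and that ring also carries a cyano group. N8 stands at the free end of the chain, with no group on it. The alkene is `O=[N+]([O-])[C:9]1=[CH:3]CCC1`, a ring of five carbons. C9 holds the nitro group and is doubly bonded to C3, which holds a hydrogen. Each of these two carbons also has a methylene neighbour in the ring. Keep those four atoms in mind, because they are the whole of your question. One end of the azide carries the aryl ring and the other carries nothing, while one end of the double bond carries the nitro group and the other a hydrogen.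

Two ends can meet two ends in two ways, and that is the fork. On the nitro-bearing carbon at terminal nitrogen path, drawn as `N#Cc1cccc([N:2]=[N+:7]=[N-:8])c1.O=[N+]([O-])[C:9]1=[CH:3]CCC1>>N#Cc1cccc([N:2]2[N:7]=[N:8][C@@:9]3([N+](=O)[O-])CCC[C@@H:3]23)c1`, N2-C3 forms and N8-C9 forms. On the nitro-bearing carbon at substituted nitrogen path, drawn as `N#Cc1cccc([N:2]=[N+:7]=[N-:8])c1.O=[N+]([O-])[C:9]1=[CH:3]CCC1>>N#Cc1cccc([N:2]2[N:7]=[N:8][C@H:3]3CCC[C@@:9]23[N+](=O)[O-])c1`, N2-C9 forms and N8-C3 forms. Each product has a new ring of five atoms, three nitrogens and two carbons, fused onto the carbon ring at the old double bond. In both products C3-C9 drops to a single bond, and so does N2-N7.

What might one expect from the structures alone? The forecaster reasoned that the nitro group should make the alkene strongly electron-poor. It reasoned that the main orbital contact should join the filled orbital of the azide to the empty orbital of the alkene. The forecaster thought that the filled orbital should be concentrated on N2, and that N2 should act as the nucleophilic end. It expected the empty orbital to have its largest lobe on C3. The forecaster reasoned that matching these two ends should put N2 onto C3 and leave N8 for C9. It argued that a bond from C9 to N2 would bring the nitro group and the aryl ring into close contact. The forecaster expected that the nitro-bearing carbon at terminal nitrogen path would have the lower barrier.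

As for the convention, the level is ωB97M-V/def2-TZVP//B3LYP-D3(BJ)/def2-SVP in the gas phase, the energies are given in electronic energy and a barrier is counted from the separated molecules, unless something else is named. The blind forecast that the nitro-bearing carbon at terminal nitrogen path would have the lower barrier does not hold: the barrier in electronic energy above the separated molecules at ωB97M-V/def2-TZVP//B3LYP-D3(BJ)/def2-SVP in the gas phase on the nitro-bearing carbon at substituted nitrogen path, 15.4 kcal/mol, and that on the nitro-bearing carbon at terminal nitrogen path, 15.7 kcal/mol, are about the same.

Set side by side, the barrier in electronic energy above the separated molecules at ωB97M-V/def2-TZVP//B3LYP-D3(BJ)/def2-SVP in the gas phase of the nitro-bearing carbon at terminal nitrogen path and that of the nitro-bearing carbon at substituted nitrogen path lie 0.3 kcal/mol apart, which counts as about the same. The nitro-bearing carbon at substituted nitrogen path and the nitro-bearing carbon at terminal nitrogen path lie too close to name a winner.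

What, then, can be said about the two transition states themselves? One note on terms comes in here: bond orders are Wiberg bond orders in the IAO basis and charges are IAO charges, at B3LYP-D3(BJ)/def2-SVP. The transition state is early in both paths, and the two paths are about the same in the mean share of their change in bond order that the two forming bonds have made, the charge on N2 and the charge on N8, all at the transition state. Where the paths differ is the balance between the two new bonds. The synchronicity at the transition state of the nitro-bearing carbon at terminal nitrogen path, 0.93, is larger than that at the transition state of the nitro-bearing carbon at substituted nitrogen path, 0.81. N2-C3 and N8-C9 are about equally far along at the transition state of the nitro-bearing carbon at terminal nitrogen path.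

The two alkene carbons can be set side by side as well. One path shows a charge of 0.06 e on C9 at the transition state of the nitro-bearing carbon at substituted nitrogen path beside a charge of -0.11 e on C3. The other path shows a charge of 0.02 e on C9 at the transition state of the nitro-bearing carbon at terminal nitrogen path beside a charge of -0.07 e on C3.

Now look at the far end of each path, the two products. The reaction energy in electronic energy between the separate, relaxed molecules of the two sides at ωB97M-V/def2-TZVP//B3LYP-D3(BJ)/def2-SVP in the gas phase on the nitro-bearing carbon at substituted nitrogen path, -34.1 kcal/mol, and that on the nitro-bearing carbon at terminal nitrogen path, -33.7 kcal/mol, are about the same.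

Finally, one more pair of barriers belongs beside the first pair. The barrier in electronic energy above the separated molecules at B3LYP-D3(BJ)/def2-SVP in the gas phase on the nitro-bearing carbon at terminal nitrogen path, 10.4 kcal/mol, is higher than that on the nitro-bearing carbon at substituted nitrogen path, 8.7 kcal/mol.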